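Start with what is drawn. The reactant `C[n:3]1ccc(N)[cH:2]1` is a five-membered ring with one nitrogen, N3, which carries a methyl group. C2 sits directly beside N3 in the ring and bears the hydrogen H2. On its other side C2 is bonded to the ring carbon that carries the amino group. In the product `C[NH+:3]1C=CC(N)=[C-:2]1` the hydrogen has moved over to the neighbouring atom. N3 now carries the former H2 and a formal positive charge, and C2 is left with a formal negative charge. Two bonds change: C2-H2 breaks and N3-H2 forms. C2, N3 and H2 make up a ring of three atoms at the transition state.

What would one expect from the drawing alone? The forecaster reasoned that a hydrogen bridging two directly bonded ring atoms should be costly to move. It reasoned that the methyl group would steady the new positive charge on nitrogen only weakly. The amino group was thought to push electron density toward the very carbon that becomes negative, so the product should lie high above the reactant. From that the forecaster inferred a transition state that would come late on the path. It expected the bond to carbon to give way before the bond to nitrogen builds up. It also expected a single saddle with no resting place on the way, and a barrier that should exceed the energy cost of the product.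

Now follow the hydrogen along the path. Two conventions are needed before any value appears. On energies: unless something else is named, an energy here is an electronic energy at B3LYP-D3(BJ)/def2-SVP in the gas phase, and a barrier is counted from the minimum at the reactant end of the path. On bonding: by bond order is meant the Wiberg bond order in the IAO basis, by charge the IAO charge.

The place to look is the small triangle, with H2 still attached to carbon and the nitrogen close by. The calculation gives a snapshot there: 29% into the stretch of the path in which the bonds change, the electronic energy at B3LYP-D3(BJ)/def2-SVP in the gas phase stands at 73.0 kcal/mol above the minimum at the reactant end of the path; N3-H2 is 1.41 Å long (bond order 0.17), C2-H2 is 1.23 Å long (0.72).

Next, where does the top of the hill lie? The calculation puts it this way: the transition state comes at 61% of the stretch of the path in which the bonds change. On the position: the blind forecast that the transition state would be late holds: judged by how far the bond changes have come, the transition state is late.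

How high is that top? The calculation gives an 87.1 kcal/mol barrier in electronic energy above the minimum at the reactant end of the path at B3LYP-D3(BJ)/def2-SVP in the gas phase. A second treatment on the same geometries gives an 83.2 kcal/mol barrier in electronic energy above the minimum at the reactant end of the path at ωB97M-V/def2-TZVP//B3LYP-D3(BJ)/def2-SVP in the gas phase. On the height: the blind forecast of 68.0 kcal/mol for the barrier in electronic energy above the minimum at the reactant end of the path at B3LYP-D3(BJ)/def2-SVP in the gas phase came out 19.1 kcal/mol too low.

Then comes the question of how the two bonds share the work. At the top, the calculation finds that at the transition state, C2-H2 and N3-H2 are about equally far along. On the sequence: the blind forecast that C2-H2 would change before N3-H2 along the path stays open: the calculation does not settle it.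

Is there any pause between the two ends? On the shape of the path: the forecast that the path would run in one stage holds: the path has a single stage.

What remains is the product end, where H2 should be looked for on nitrogen and the energy deserves a glance as well. The calculation gives this picture of the ylide side: 96% into the stretch of the path in which the bonds change, the electronic energy at B3LYP-D3(BJ)/def2-SVP in the gas phase stands at 82.3 kcal/mol above the minimum at the reactant end of the path; N3-H2 is 1.04 Å long (bond order 0.80), C2-H2 is 1.80 Å long (0.06).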